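What the forecaster could see was the drawn structures and the bonds that change; what it could not see was any number from the calculation. The reaction as drawn is `COC(=O)[c:2]1[cH:6][cH:5]o[cH:8]1.FC(F)C[CH:9]=[O:7]>>COC(=O)[C:2]1=[CH:6][C@H:5]2O[C@@H:8]1[C@@H:9](CC(F)F)[O:7]2`. As drawn, from left to right, this step is a hetero-Diels-Alder reaction of a diene with a heterodienophile. Partner A is `COC(=O)[c:2]1[cH:6][cH:5]o[cH:8]1`, which bears C2, C5, C6 and C8, and partner B is `[O:7]=[CH:9]CC(F)F`, which bears O7 and C9.

Reading the drawing, partner A is a five-membered ring containing one oxygen, with C5 and C8 as the two carbons next to that oxygen and the ester group on C2. In partner B, C9 is the aldehyde carbon, O7 is its oxygen, and a difluoroethyl chain hangs on C9. Two bonds form, C8-C9 and C5-O7, and the ring oxygen ends up as a bridge in the product. C2-C6 rises to a double bond, while C8-C2, C6-C5 and C9-O7 each drops to a single bond.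

The forecaster judged both partners poor for this job. It reasoned that the ring would give up its ring electrons reluctantly. It reasoned that the ester group at C2 would pull electron density out of the ring and make it a weaker donor still. The forecaster thought the aldehyde would be a dull acceptor, with only the inductive pull of its difluoroethyl chain and no acid to polarise it. The forecaster expected a steep barrier from these weaknesses. It reasoned that C9 would be the electrophilic end of the carbonyl, but it mistook C8 for a good nucleophilic end, when C8 lies β to the ester and C5 is the more nucleophilic end of this diene. The forecaster expected C8-C9 to be the shorter forming bond at the transition state, and C5-O7 should stay the longer one. The forecaster reasoned that the step would sacrifice the ring's special stability and be weakly favourable at best, so the transition state should sit in the middle of the path.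

Now to the computed side. Unless the sentence names something else, read every energy as electronic energy at ωB97M-V/def2-TZVP on geometries from B3LYP-D3(BJ)/def2-SVP in the gas phase and every barrier as measured from the separated molecules. Start with the separate molecules, whose frontier levels include the HOMO of partner A at -6.8 eV at B3LYP-D3(BJ)/def2-SVP and the LUMO of partner B at -1.2 eV at B3LYP-D3(BJ)/def2-SVP. Pairing filled and empty levels both ways, the gap from the HOMO of partner A to the LUMO of partner B at B3LYP-D3(BJ)/def2-SVP, 5.5 eV, is smaller than the gap from the HOMO of partner B to the LUMO of partner A at B3LYP-D3(BJ)/def2-SVP, 6.7 eV. Getting both molecules into shape has a price: the electronic distortion energy of partner B at B3LYP-D3(BJ)/def2-SVP in the gas phase, 22.8 kcal/mol, is smaller than that of partner A, 31.1 kcal/mol. Against that bill stands an electronic interaction energy of -33.9 kcal/mol between the two distorted partners at the transition state at B3LYP-D3(BJ)/def2-SVP in the gas phase.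

Next comes the climb itself. One figure for it is a barrier that comes to 20.1 kcal/mol in electronic energy above the separated molecules at B3LYP-D3(BJ)/def2-SVP in the gas phase. The figure to work with is a barrier that comes to 23.8 kcal/mol in electronic energy above the separated molecules at ωB97M-V/def2-TZVP//B3LYP-D3(BJ)/def2-SVP in the gas phase. The blind forecast of 30.0 kcal/mol for the barrier in electronic energy above the separated molecules at ωB97M-V/def2-TZVP//B3LYP-D3(BJ)/def2-SVP in the gas phase came out 6.2 kcal/mol too high. Over the whole step, the books close at a reaction energy that comes to -0.4 kcal/mol in electronic energy between the separate, relaxed molecules of the two sides at ωB97M-V/def2-TZVP//B3LYP-D3(BJ)/def2-SVP in the gas phase.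

On to the saddle point of this endo path, where the reacting atoms form a ring of six atoms. The optimised structure has C8-C9 at 1.84 Å at the transition state. The forecast of 2.05 Å for C8-C9 came out 0.21 Å too long. Across the ring, the aldehyde oxygen reaches its carbon with C5-O7 at 2.01 Å. The forecast of 2.38 Å for C5-O7 came out 0.37 Å too long. For scale, the path closes with C8-C9 at 1.57 Å at the product end of the path and C5-O7 at 1.46 Å.

Now for a second measure of the same bonds. Bond orders are Wiberg bond orders in the IAO basis and charges are IAO charges, at B3LYP-D3(BJ)/def2-SVP. The two new bonds carry a C8-C9 bond order of 0.62 at the transition state and a C5-O7 bond order of 0.37. Within partner A the calculation has a C2-C6 bond order of 1.54, a C8-C2 bond order of 1.16 and a C6-C5 bond order of 1.24. The carbonyl of partner B comes in with a C9-O7 bond order of 1.32.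

Charges can be read atom by atom. The path starts with a charge of 0.03 e on C5 at the reactant end of the path and reaches a charge of 0.18 e on C5 at the transition state. At the aldehyde oxygen, the same two points give a charge of -0.38 e on O7 at the reactant end of the path and a charge of -0.49 e on O7 at the transition state. The aldehyde carbon shows a charge of 0.27 e on C9 at the reactant end of the path and then a charge of 0.12 e on C9 at the transition state.

How far have the new bonds come? C8-C9 stands at 65% of its change in bond order, and C5-O7 stands at 41% of its change in bond order. At the transition state, C5-O7 is less advanced than C8-C9. On average the two forming bonds stand at 53% of their change in bond order at the transition state. The blind forecast that the transition state would be central holds: this is a central transition state.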